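The question is how high the barrier of the step `C/[N:5]=[N+:6](\C)[N-:7]C(=O)C(F)(F)F.N#CC[CH:9]=[CH2:1]>>C[N:5]1[N:6](C)[N:7](C(=O)C(F)(F)F)[CH2:1][C@H:9]1CC#N` is, and what margin belongs on a further step of its class.

Read off the drawing, `C/[N:5]=[N+:6](\C)[N-:7]C(=O)C(F)(F)F` carries a methyl group on N5 and a second methyl group on N6, which also holds the formal positive charge. N7, the terminal nitrogen with the formal negative charge, bears a trifluoroacetyl group: its carbonyl carbon is bonded directly to N7, and a trifluoromethyl group stands on that carbonyl carbon. In `[CH2:1]=[CH:9]CC#N`, C9 bears one hydrogen and a cyanomethyl group, whose methylene links C9 to the cyano group, and C1 is an unsubstituted methylene end.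

As drawn, from left to right, this step is a 1,3-dipolar cycloaddition of an azimine to an alkene.

Two bonds form between the molecules: N5-C9 joins the methyl-bearing end of the azimine to the substituted alkene carbon, and N7-C1 joins the acyl-bearing end to the methylene carbon. N5-N6 drops to a single bond. C9-C1 drops to a single bond. In the product `C[N:5]1[C@H:9](CC#N)[CH2:1][N:7](C(=O)C(F)(F)F)[N:6]1C` a saturated five-membered ring is new, with three nitrogens in a row and two carbons, and no formal charge remains. C9 is now a stereocentre, drawn as one configuration, and C1 is a ring methylene.

Measured from the separated molecules, the two barriers share one level, B3LYP-D3(BJ)/def2-SVP in the gas phase, which also gave geometries and harmonic frequencies; in this class two molecules meet at the saddle point. The zero-point energy is the vibrational energy left at absolute zero; the saddle point's share less the starting point's is added to the electronic barrier. In electronic energy the barrier is 4.5 kcal/mol, with zero-point energy 6.4 kcal/mol: this step's correction comes to +1.9 kcal/mol. 198 steps of the class are counted: their median correction is +1.6 kcal/mol, and four of five run from +1.2 kcal/mol to +2.0 kcal/mol; this step's correction lies inside that range. An estimate for a further step of the class: its electronic barrier and 1.6 kcal/mol on top, give or take 0.4 kcal/mol; at least four counted steps in five bear that out. Applied here the rule yields 6.1 kcal/mol, the calculation 6.4 kcal/mol; that leaves 0.3 kcal/mol, which is inside the margin. The transition state computed for this step is the endo one. With the geometries unchanged, a better level, ωB97M-V/def2-TZVP, gives this step an electronic barrier of 14.0 kcal/mol.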